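In `Cl[C:2](=[CH2:7])[CH2:6][N:8]=[N+:1]=[N-:9]>>Cl[C:2]([CH2:7][N:9]=[N+:1]=[N-:8])=[CH2:6]`, N9-C7 has to form and N8-C6 has to break. The step drawn here, read from left to right, is a [3,3]-sigmatropic shift of an allylic azide (Winstein rearrangement). The molecules on the two sides of this step are the same, though atoms have changed places: the step is degenerate. The reactant is a three-carbon allyl chain, C6, C2 and C7, with a chlorine atom on C2. C6 is a methylene carbon that carries the azide through N8, and C7 is a terminal methylene end, joined to C2 by the double bond. The azide is a chain of three nitrogens, N8, N1 and N9; N1 bears the formal positive charge and the terminal N9 the formal negative charge. In the same step C2-C7 drops to a single bond and C6-C2 rises to a double bond. The product carries the azide on C7 through N9, with N8 as its terminal, negatively charged atom, and C6 is now the terminal methylene end. Barriers from the reactant at its lowest located minimum, in electronic energy, in the gas phase, on geometries optimised at B3LYP-D3(BJ)/def2-SVP. At B3LYP-D3(BJ)/def2-SVP this step's barrier is 27.4 kcal/mol, at B3LYP-D3(BJ)/def2-TZVP 25.0 kcal/mol: a move by -2.4 kcal/mol. The median move among 141 steps of its class computed alike is -2.2 kcal/mol; the middle eight tenths reach from -2.7 kcal/mol to -1.6 kcal/mol: this step lies inside that span. For a next step computed alike expect the barrier at B3LYP-D3(BJ)/def2-TZVP within 0.6 kcal/mol of its barrier at B3LYP-D3(BJ)/def2-SVP plus the class's median: among the steps counted the allowance covered eight of ten or more. With no median added, this step's two barriers, 27.4 kcal/mol and 25.0 kcal/mol, are 2.4 kcal/mol apart; after the median is added the sum, 25.2 kcal/mol, stands 0.2 kcal/mol away, within the allowance. This step belongs to the 141 steps counted.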